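Two bonds have to break in `COC(=O)[C@@:3]12[C@@H](C(F)(F)C(F)(F)F)C[C@@H:8]([CH:5]=[CH:7]1)[O:2][C:9]2=O>>COC(=O)[C:3]1=[CH:7][CH:5]=[CH:8]C[C@@H]1C(F)(F)C(F)(F)F.O=[C:9]=[O:2]`: C3-C9 and C8-O2. No two atoms that stand apart in the reactant are joined.

As drawn, from left to right, this step is a retro-Diels-Alder loss of carbon dioxide from the bicyclic adduct of a 2-pyrone and an alkene.

What does the reactant look like around these two bonds? The reactant `COC(=O)[C@:3]12[CH:7]=[CH:5][C@H:8](C[C@@H]1C(F)(F)C(F)(F)F)[O:2][C:9]2=O` has C3 and C8 as its two bridgeheads, and three bridges of two atoms each run between them. One bridge is C7 and C5, joined by a double bond, with C7 on C3 and C5 on C8. The second is C9 and O2, with C9 on C3 and O2 on C8; C9 also carries a carbonyl oxygen, so this bridge is a ring ester. The third is a pair of unlabelled carbons: a ring carbon with a pentafluoroethyl group, bonded to C3, and a methylene carbon, bonded to C8. Any two bridges and the two bridgeheads make a six-membered ring.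

What sits on the atoms that react? C3 has no hydrogen. It bears the methyl ester group, and its other neighbours are C7, C9 and the ring carbon with the pentafluoroethyl group, which puts that group one atom away from C3. C8 bears one hydrogen, and its other neighbours are C5, O2 and the methylene carbon. C7 and C5 bear one hydrogen each.

What departs? C9 and O2 go off with the carbonyl oxygen as carbon dioxide, `O=[C:9]=[O:2]`. O2-C9 rises to a double bond.

What stays behind? The six carbons C3, C7, C5, C8, the methylene carbon and the ring carbon with the pentafluoroethyl group remain one ring, `COC(=O)[C:3]1=[CH:7][CH:5]=[CH:8]C[C@@H]1C(F)(F)C(F)(F)F`. C3-C7 rises to a double bond, C5-C8 rises to a double bond, and C7-C5 drops to a single bond, so the ring holds two conjugated double bonds. The methyl ester group stays on C3, and no hydrogen moves. Of the three stereocentres drawn in the reactant, only the carbon with the pentafluoroethyl group remains one in the product. Every species is neutral, with no formal charge on any atom.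

At B3LYP-D3(BJ)/def2-SVP in the gas phase: electronic energies, counted from the minimum at the reactant end of the path; a bond's progress is the share made of its change in Wiberg bond order between the path's two ends.

This step's barrier is 27.7 kcal/mol and its reaction energy -17.3 kcal/mol.

The saddle point has C3-C9 at 1.91 Å (bond order 0.51) and C8-O2 at 2.06 Å (bond order 0.31).

The 246 steps of its class, computed alike, have a median of 54% for how far the two breaking bonds have come at the saddle point, and eight of ten lie between 53% and 55%; here it is 54% on the mean: this step lies at that median.

Halved at the median of their reaction energies, -9.5 kcal/mol, these steps show a median of 54% at the saddle points of the more downhill half and of 54% in the other half: within a point of each other: in this class the two halves do not part; this step is of the more downhill half.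

Three classes computed alike, in the order of their median reaction energies, each with that median and with the median of how far the bonds have come at its saddle points: 207 steps of the kind a 1,3-dipolar cycloaddition of a nitrile ylide to an alkyne: -86.8 kcal/mol, 19%; this step's own class, 246 steps: -9.5 kcal/mol, 54%; 106 steps of the kind a cheletropic loss of sulfur dioxide from a 2,7-dihydrothiepine 1,1-dioxide to a hexa-1,3,5-triene whose middle double bond is cis along the chain: +12.3 kcal/mol, 64%.

Over the steps of this step's class the bond in C3-C9's place is the further along at the saddle point in 0 of every 100, the one in C8-O2's place in 100; in 0 the two are level or no call can be made; in this step C8-O2 is the further along.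

Within one point of the median of this step's class: there lie eight of ten or more of its steps, and so much a next step of the class has to allow for. At the more reliable ωB97M-V/def2-TZVP the median reaction energy for the cheletropic loss of sulfur dioxide from a 2,7-dihydrothiepine 1,1-dioxide to a hexa-1,3,5-triene whose middle double bond is cis along the chain would be about +22 kcal/mol in place of +12.3 kcal/mol.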